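Note to self on this one: a single starting structure, two routes out of it, `C[C@@H:1]1[O:3][C:5](=O)[CH2:2][CH:6]=[C:9]1Oc1ccccc1`. As drawn it is a six-membered ring holding an ester group. Walk around the ring: C1, O3, C5, C2, C6, C9, and back to C1. The methyl group stands on C1, the phenoxy group stands on C9, and the ring double bond joins C6 and C9. C2 is the methylene carbon between C5 and C6.

Both routes lose carbon dioxide, `O=[C:5]=[O:3]`, which takes C5, O3 and the carbonyl oxygen out of the ring. Two bonds break, C2-C5 and C1-O3. O3-C5 rises to a double bond. In the remaining chain, C2-C6 rises to a double bond, C9-C1 rises to a double bond, and C6-C9 drops to a single bond. C2 ends up as the methylene end of a diene, and C1 stops being a stereocentre.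

So the list of bonds is identical on both routes, and the fork lies in the arrangement around the new double bond between C9 and C1. The Z-alkene path ends in `C=C/C(=C/C)Oc1ccccc1`, the E-alkene path in `C=C/C(=C\C)Oc1ccccc1`.

Open points: how stretched are the two breaking bonds at each transition state, and which of them has moved further? How high is each barrier, and which path has the lower one? What separates the two saddle points?

For judging the progress of a bond, the bond orders are of Wiberg's kind, in the IAO basis, at B3LYP-D3(BJ)/def2-SVP. Take the Z-alkene path. The saddle point has lengths of 1.73 Å for C2-C5 and 2.21 Å for C1-O3 at the Z-alkene transition state. Which breaking bond has moved further here? At the Z-alkene transition state, C2-C5 is less advanced than C1-O3.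

Now the E-alkene path. Its saddle point has lengths of 1.75 Å for C2-C5 and 2.25 Å for C1-O3 at the E-alkene transition state. Again the two breaking bonds: at the E-alkene transition state, C2-C5 is less advanced than C1-O3.

Next come the heights of the two saddle points. What follows is electronic energy at ωB97M-V/def2-TZVP on geometries from B3LYP-D3(BJ)/def2-SVP in the gas phase wherever nothing else is named, with each barrier counted from the reactant at its lowest located minimum. Across the fork, from the Z-alkene path to the E-alkene path the barrier in electronic energy above the reactant at its lowest located minimum at ωB97M-V/def2-TZVP//B3LYP-D3(BJ)/def2-SVP in the gas phase goes up by 8.7 kcal/mol, from 42.7 kcal/mol to 51.4 kcal/mol. On those barriers, the Z-alkene path is favoured over the E-alkene path, of the paths computed.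

Now the saddle points side by side. Where does each one lie between the reactant and the products? The transition state is central in both paths. Which distance differs between them? C1-O3 at the Z-alkene transition state, 2.21 Å, is shorter than that bond at the E-alkene transition state, 2.25 Å. On the remaining measures of progress, the two paths are about the same in the C2-C5 distance, the mean share of their change in bond order that the two breaking bonds have made and the synchronicity, all at the transition state.

How do the two product sides compare? The reaction energy in electronic energy between the separate, relaxed molecules of the two sides at ωB97M-V/def2-TZVP//B3LYP-D3(BJ)/def2-SVP in the gas phase on the E-alkene path, 4.2 kcal/mol, is higher than that on the Z-alkene path, 2.3 kcal/mol.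

A last look at the two barriers: the barrier in electronic energy above the reactant at its lowest located minimum at B3LYP-D3(BJ)/def2-SVP in the gas phase on the Z-alkene path, 35.8 kcal/mol, is lower than that on the E-alkene path, 43.7 kcal/mol.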